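At the reactant end of the path, before any bond has started to change, two neutral molecules are present, and the whole step is drawn as `[CH3:4][OH:5].COC[C:3](C1CCC1)=[O:7]>>[CH2:4]=[O:5].COC[C@@H:3](C1CCC1)[OH:7]`. As drawn, from left to right, this step is an uncatalysed transfer of two hydrogens from an alcohol to a carbonyl group.

The alcohol is methanol, `[CH3:4][OH:5]`: one carbon, C4, with three hydrogens on it, and one oxygen, O5, with one hydrogen on it. Two of these hydrogens are given names here, H4 on C4 and H5 on O5, and those two are the ones that move. The other partner is the ketone `COC[C:3](=[O:7])C1CCC1`. Its carbonyl carbon is C3, double-bonded to O7, and C3 has no hydrogen of its own. C3 bears two carbon groups. One is a methoxymethyl group: a methylene next to C3, and on that methylene the oxygen of a methoxy group. The other is a cyclobutyl group, joined to C3 through one ring carbon. The cyclobutyl group is a saturated ring of four carbons. So the two reacting carbons are dressed differently: beyond O5, C4 bears hydrogens alone, and beyond O7, C3 bears those two carbon groups.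

Now the bonds, read off the two ends of the drawing. H4 leaves C4 and arrives at C3: H4-C4 breaks and H4-C3 forms. H5 leaves O5 and arrives at O7: O5-H5 breaks and H5-O7 forms. That makes two bonds that form and two that break. The two bonds between heavy atoms stay in place and change their order: C4-O5 rises to a double bond, and C3-O7 drops to a single bond.

At the product end stands formaldehyde, `[CH2:4]=[O:5]`, with C4 keeping its two unnamed hydrogens and double-bonded to O5. Beside it stands the secondary alcohol `COC[C@H:3]([OH:7])C1CCC1`. In that alcohol C3 carries the former H4, the hydroxyl group made of O7 and the former H5, the methoxymethyl group and the cyclobutyl group. Four different groups on one carbon make C3 a stereocentre, and the product is drawn as one of its two mirror forms. The methoxy oxygen, the methylene and the four ring carbons pass from the ketone to the alcohol with their drawn bonds unchanged.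

How far a bond has come means the share that it has made of its change in Wiberg bond order between the path's two ends; energies are electronic, at B3LYP-D3(BJ)/def2-SVP, in the gas phase, counted from the complex of the two partners. The barrier comes to 31.0 kcal/mol, the reaction energy to +8.6 kcal/mol. The saddle point in numbers: H4-C3 1.34 Å (bond order 0.45), H5-O7 1.16 Å (bond order 0.48), H4-C4 1.33 Å (bond order 0.48) and O5-H5 1.23 Å (bond order 0.40). The 93 steps of its class, computed alike, have a median of 51% for how far the four forming and breaking bonds have come at the saddle point, and eight of ten lie between 48% and 53%; here it is 53% on the mean: this step lies at the upper edge of that span, within a point of its end. Cut in two at their median reaction energy, +5.8 kcal/mol, these steps part so: the less uphill half has its saddle points at a median of 50%, the other half at 52%: in this class the bonds have come less far at the saddle points of the less uphill steps; this step is of the more uphill half. Three classes computed alike, in the order of their median reaction energies, each with that median and with the median of how far the bonds have come at its saddle points: a 1,3-dipolar cycloaddition of a nitrile ylide to an imine, 31 steps: -57.1 kcal/mol, 26%; a 1,3-dipolar cycloaddition of an azimine to an alkene, 202 steps: -29.3 kcal/mol, 39%; this step's class, 93 steps: +5.8 kcal/mol, 51%. In this step's class the bonds have come within 3 points of the class's median in eight of ten or more of the steps: so much to allow for on a next step of the class; less far the less uphill that next step is.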